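`C=[C:5](N[C:4](N)=[O:9])[CH:3]=O`

Two bonds to make, C4-C5 and C3-O9, and one to break, C5-C3, for `C=[C:5](N[C:4](N)=[O:9])[CH:3]=O>>C=[C:5]1N[C:4]1(N)[O:9][CH:3]=O`. A carbon-carbon bond forms, a carbon-oxygen bond forms, a carbon-carbon bond breaks and a carbon-oxygen double bond becomes a single bond: this step and the other members of its class, steps that start from one molecule, taken from two public data sets and computed anew, share this pattern of bonds. In the steps of one class the same bonds change and the same ones share an atom; the members have at most 10 non-hydrogen atoms. The reactant `C=[C:5]([CH:3]=O)N[C:4](N)=[O:9]` is an open chain with no ring. C5 carries three things: a terminal methylene through its double bond, the formyl carbon C3, and a nitrogen bearing one hydrogen. That nitrogen links C5 to C4, the carbonyl carbon of a urea unit. Besides that nitrogen, C4 has an amino group and its double bond to O9. C3 bears one hydrogen and its own carbonyl oxygen, which has no label. In the step, C5-C3 breaks, C3 goes over to O9 through the new C3-O9 bond, and C4 binds C5 through the new C4-C5 bond. C4-O9 drops to a single bond. At the saddle point the reacting atoms C3, C4, C5 and O9 form a ring of four atoms. The product `C=[C:5]1N[C:4]1(N)[O:9][CH:3]=O` has two new features: a three-membered ring of C4, C5 and the nitrogen between them, and a formate ester at O9. C4 now bears the ring nitrogen, C5, the amino group and O9. C5 now bears the ring nitrogen, C4 and the methylene. C3 now bears its hydrogen, its carbonyl oxygen and O9. The geometries come from B3LYP-D3(BJ)/def2-SVP; the barriers, electronic energies in the gas phase, count from the minimum at the reactant end of the path. This step's barrier is 89.3 kcal/mol at B3LYP-D3(BJ)/def2-SVP and 87.7 kcal/mol at ωB97M-V/def2-TZVP: it moves by -1.6 kcal/mol. Eight of ten of the 119 steps of its class computed alike show a move between -3.0 kcal/mol and +3.2 kcal/mol, with a median of -0.3 kcal/mol: this step lies inside that span. The class's median move is small, -0.3 kcal/mol, so it is the allowance that counts; take the barrier at B3LYP-D3(BJ)/def2-SVP of a next step computed alike and add the median of its class; the barrier at ωB97M-V/def2-TZVP should lie within 3.5 kcal/mol of that: it held in eight of ten or more of these steps. This step's own two misses: 1.6 kcal/mol with nothing added, 1.3 kcal/mol with the median added (89.0 kcal/mol against 87.7 kcal/mol); the second is within the allowance. This step is one of the 119 steps counted.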